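How high is the barrier for this step at palladium? We turn to the drawing and read it atom by atom, from the metal outward: `[Pd:3]([CH2:6][CH2:4]c1cc(NC(=O)Nc2cc(C(C)C)on2)ccc1F)([Br:5])<-[P:1](c1c(-c2c(cccc2OC)OC)cccc1)(C1CCCCC1)C1CCCCC1>>[PdH:3]<-1([Br:5])(<-[CH:4](=[CH2:6]1)c1cc(ccc1F)NC(=O)Nc1cc(C(C)C)on1)<-[P:1](C1CCCCC1)(c1c(-c2c(cccc2OC)OC)cccc1)C1CCCCC1`

The step is the loss of a beta hydrogen from a palladium alkyl to the metal. On the board we trace the organic chain: C6 is a methylene carbon, and C4 carries a benzene ring with fluorine on the carbon next to the point of attachment. A urea runs from that ring to an isoxazole ring bearing an isopropyl group. The source of both energies and geometries is OrbMol v2 (a neural network potential). In the starting complex Pd3 holds a dimethoxybiphenylyl dicyclohexylphosphine and bromide. By the drawing, Pd3-H4 forms, and C4-H4 breaks; C4 joins Pd3 as part of the bound alkene. It is not drawn, but at the start H4 and C4 are already held by Pd3, an agostic contact. At the start C6 stands across Pd3 from P1, at the end the former H4 from Br5, and no rearranged form was calculated. This is one step of the cycle, from a complex taken as already formed.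

Working from the drawing, the kind of step and a note on the starting form, with no number before it, the forecaster reasoned that the start was already a side-on held species, with C4-H4 leaning into the open site at Pd3, opposite Br5. Most of the cost of bringing the hydrogen to the metal therefore seemed paid, and it pictured only a short slide of H4 from carbon to palladium, which pointed to a small barrier and a saddle early to middling in energy, with the hydrogen already largely on the metal in geometry. It took C4 as benzylic, its bond to H4 weakened and the new alkene conjugated with the fluorinated ring, which trimmed the barrier a little, while the ring's mild withdrawal and the crowding at the secondary carbon pulled only weakly the other way. It judged that the large biaryl phosphine kept the site open and that its dimethoxy ring competed only weakly. It reasoned that bromide left palladium electron-poor and the agostic contact fairly strong, which steadied the start and added a little to the barrier. It accepted a hydride forming opposite Br5, with the phosphine away from that position, and placed the product only a little above the start. At the saddle it pictured Pd3-H4 as almost a finished bond and C4-H4 as well stretched.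

Now we set the forecast beside the calculation. OrbMol v2 aims to copy ωB97M-V/def2-TZVPD; a small network trained at that level on similar steps corrected the electronic energies. We take the energies first and write them down the left side of the board. Gas-phase electronic energy is meant, measured from the starting minimum, unless noted. The calculation returns a saddle point 4.1 kcal/mol above the start in electronic energy. The path was traced from one initial conformer. The forecast of 5.0 kcal/mol for the barrier in electronic energy ended up 0.9 kcal/mol too high. Next to that we write 3.0 kcal/mol as the free energy of activation at 298 K and one atmosphere (Grimme's treatment of low modes). The thermal terms were taken from the uncorrected potential. End minus start is 0.3 kcal/mol in electronic energy, too little to call one the lower. In free energy at 298 K the end lies at -0.7 kcal/mol against the start. Electronic energies include no zero-point energy, while a hydrogen moves in this step.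

On the right side of the board we follow the frame around the metal through the three points. Pd3-P1 is 2.40 Å in the reactant form, 2.33 Å at the saddle and 2.27 Å in the product form. In the reactant form Pd3-Br5 is 2.46 Å, at the transition state 2.51 Å, in the product form 2.57 Å. Pd3-C6 moves from 2.01 Å in the reactant form to 2.12 Å at the saddle and to 2.31 Å in the product form. In the reactant form C6-C4 is 1.49 Å, at the saddle point 1.40 Å, in the product form 1.36 Å. Pd3-C4 is 2.33 Å in the reactant form and 2.26 Å at the saddle. Then we come to the atom in motion and track it from carbon to metal. C4-H4 goes from 1.18 Å in the reactant form to 1.63 Å at the saddle. The forecast of 1.50 Å for C4-H4 at the saddle turned out 0.13 Å too short. The angle C4-H4-Pd3 runs from 91° at the transition state to 71° in the product form. Pd3-H4 is 1.56 Å at the transition state and 1.51 Å in the product form. The guess for Pd3-H4 at the saddle, 1.60 Å, ended up 0.04 Å too long.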